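A: Take the step `CC[C@@:6]1(c2ccc([N+](=O)[O-])cc2)[CH2:5][C:4](=O)[O:9]1>>CC[C:6](c1ccc([N+](=O)[O-])cc1)=[O:9].O=[C:4]=[CH2:5]`. C6 carries an ethyl group and a phenyl ring with a nitro group, and it is bonded to the ring oxygen O9 and to the methylene carbon C5. C4, the neighbour of C5, is the carbonyl carbon, and it is bonded to O9 as well. The ring as drawn has four atoms.

B: Then what has to change between the two sides?

A: C5-C6 breaks and O9-C4 breaks. C5-C4 rises to a double bond in the ketene, and C6-O9 rises to a double bond in the carbonyl compound. As drawn, from left to right, this step is a [2+2] cycloreversion of a beta-lactone to a ketene and a carbonyl compound.

B: Where do the structures on this path come from?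

A: The saddle point and the minima on both sides were optimised at B3LYP-D3(BJ)/def2-SVP. Every other level is a single point on those geometries.

B: So how high is the saddle point above the reactant, and what number does each of the other levels give for it? And what separates the two sides?

A: The level is B3LYP-D3(BJ)/def2-SVP in the gas phase and the energies are given in electronic energy, unless something else is named; a barrier is counted from the reactant at its lowest located minimum. For the optimised saddle point, the calculation finds a barrier in electronic energy above the reactant at its lowest located minimum at B3LYP-D3(BJ)/def2-SVP in the gas phase that comes to 48.8 kcal/mol.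

B: Now the single points, one level at a time.

A: The first single point gives a barrier in electronic energy above the reactant at its lowest located minimum at M06-2X/6-31G(d)//B3LYP-D3(BJ)/def2-SVP in the gas phase that comes to 57.2 kcal/mol. With the same functional and another basis set, the second delivers a barrier in electronic energy above the reactant at its lowest located minimum at M06-2X/def2-TZVP//B3LYP-D3(BJ)/def2-SVP in the gas phase that comes to 54.4 kcal/mol. Another functional comes in with the third, which brings a barrier in electronic energy above the reactant at its lowest located minimum at ωB97X-D/def2-SVP//B3LYP-D3(BJ)/def2-SVP in the gas phase that comes to 59.2 kcal/mol.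

B: Turn to the two ends of the path. What lies between the reactant and the separated ketene and carbonyl compound?

A: The optimised minima carry a reaction energy of 26.6 kcal/mol in electronic energy between the separate, relaxed molecules of the two sides at B3LYP-D3(BJ)/def2-SVP in the gas phase. The first single point yields a reaction energy of 31.7 kcal/mol in electronic energy between the separate, relaxed molecules of the two sides at M06-2X/6-31G(d)//B3LYP-D3(BJ)/def2-SVP in the gas phase. The second comes to a reaction energy of 26.0 kcal/mol in electronic energy between the separate, relaxed molecules of the two sides at M06-2X/def2-TZVP//B3LYP-D3(BJ)/def2-SVP in the gas phase. The third stands at a reaction energy of 32.4 kcal/mol in electronic energy between the separate, relaxed molecules of the two sides at ωB97X-D/def2-SVP//B3LYP-D3(BJ)/def2-SVP in the gas phase.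

B: Back to the saddle point. Taken in the same order, how large is the shift of each barrier against the level of the geometry?

A: Going from B3LYP-D3(BJ)/def2-SVP to M06-2X/6-31G(d)//B3LYP-D3(BJ)/def2-SVP, in electronic energy in the gas phase, raises the barrier, counted from the reactant at its lowest located minimum, by 8.4 kcal/mol. For the second single point, going from B3LYP-D3(BJ)/def2-SVP to M06-2X/def2-TZVP//B3LYP-D3(BJ)/def2-SVP, in electronic energy in the gas phase, raises the barrier, counted from the reactant at its lowest located minimum, by 5.6 kcal/mol. For the third, going from B3LYP-D3(BJ)/def2-SVP to ωB97X-D/def2-SVP//B3LYP-D3(BJ)/def2-SVP, in electronic energy in the gas phase, raises the barrier, counted from the reactant at its lowest located minimum, by 10.5 kcal/mol.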